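Given the reaction `[CH:2](/c1ccc(Cl)c(c1)Cl)=[CH:3]\C(=O)NN1C(=O)NC(C1)=O.[CH:5]1C[CH:9]=[CH:7][CH:8]=1.c1ccccc1Nc1c(=O)c(c1Nc1ccccc1)=O>>[C@@H:5]12[C@@H:3]([C@@H:2](c3cc(Cl)c(cc3)Cl)[C@H:9](C2)[CH:7]=[CH:8]1)C(=O)NN1CC(NC1=O)=O.c1cc(Nc2c(c(c2Nc2ccccc2)=O)=O)ccc1`, how large is the barrier, and how far have the new bonds come at the transition state? In the substrate, C3-C2 is a double bond: C3 carries the amide carbonyl, and C2 carries the dichlorophenyl ring. In the cyclopentadiene, C9-C7 and C8-C5 are double bonds joined through C7-C8, and the ring methylene links C9 and C5. The diphenylsquaramide is drawn unchanged on both sides. Between reactants and product, C2-C9 and C3-C5 form as new bonds, C3-C2, C9-C7 and C8-C5 drop to single bonds, and C7-C8 becomes a double bond. In kind, the step is a Diels-Alder reaction of an unsaturated carbonyl compound with a squaramide beside it.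

The forecaster was given the drawings, the changing bonds, the method and the questions, but no number. The forecaster reasoned that the carbonyl would polarise the alkene and make C2 the electrophilic position. The forecaster reasoned that C9 should therefore bond to C2 ahead of C5 bonding to C3. The forecaster expected a transition state with C2-C9 clearly shorter than C3-C5. The aryl group at C2 was thought to resist close approach there and temper that difference. The forecaster judged the activation by the diphenylsquaramide to be weak. For the barrier, the forecaster pictured a simple acrylamide with the cyclopentadiene as its reference. The forecaster judged that the aryl group would cost conjugation with the alkene and raise the barrier, while the diphenylsquaramide and the two chlorines should lower it a little. The forecaster concluded that these effects would largely offset.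

The energies and geometries were obtained with OrbMol v2, a neural network potential. The potential imitates ωB97M-V/def2-TZVPD. A small network taught on like steps at the potential's target DFT level corrected geometries and energies alike. The measure is gas-phase electronic energy, from the minimum on the reactant side; at the start of the path the molecules form one complex. The calculation gives a barrier that comes to 16.7 kcal/mol. The blind guess of 19.0 kcal/mol for the barrier lies 2.3 kcal/mol over the calculated value. The step as a whole comes with a -22.3 kcal/mol reaction energy, between the path's two minima, where the products stay together as one complex. The barrier starts from a single arrangement and conformer of the partners, and a lower one may exist.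

Now the geometry and the bonding. GFN2-xTB yielded the Wiberg bond orders. The optimised product has C2-C9 at 1.56 Å at the product end of the path and C3-C5 measuring 1.58 Å at the path's product end. The new bonds at the transition state show C2-C9 with a bond order of 0.38 at the transition state and C3-C5 with a bond order of 0.24. The alkene of the substrate appears there with C3-C2 with a bond order of 1.40. The diene unit of the same structure has C9-C7 with a bond order of 1.41, C7-C8 with a bond order of 1.40 and C8-C5 with a bond order of 1.50.

Two distances remain to be read from the transition state. The bond at the aryl-bearing carbon comes out as C2-C9 measuring 2.08 Å in the transition structure. The guess of 2.13 Å for C2-C9 is 0.05 Å longer than the calculated value. The bond at the carbon next to the carbonyl appears as C3-C5 measuring 2.37 Å in the transition structure. The guess of 2.40 Å for C3-C5 is 0.03 Å longer than the calculated value. Not drawn is a hydrogen bond at all three points, from a hydrogen on nitrogen of the diphenylsquaramide to a carbonyl oxygen (two bonds from C3). The drawing leaves out a hydrogen bond from another hydrogen on nitrogen of the diphenylsquaramide to a carbonyl oxygen (two bonds from C3), present at all three points. The carbonyl group on the alkene lies away from the diene (exo), and the other approach is not told here.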